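`Fc1ccccc1[C:4]#[N+:3][S-:2].C[C:6]#[C:7]C(F)(F)F>>C[c:6]1[c:4](-c2ccccc2F)[n:3][s:2][c:7]1C(F)(F)F`

`COC(=O)C[C:4]#[N+:3][S-:2].C[C:6]#[C:7]C(F)(F)F>>COC(=O)C[c:4]1[n:3][s:2][c:7](C(F)(F)F)[c:6]1C`

The two reactions drawn here belong to one class: read from left to right, each is a 1,3-dipolar cycloaddition of a nitrile sulfide to an alkyne.

The 2-fluorophenyl member and the (methoxycarbonyl)methyl member share the same alkyne and the same three-atom core of a nitrile sulfide. The alkyne has its triple bond between C6 and C7, with a methyl group on C6 and a trifluoromethyl group on C7. The core is a chain of C4, N3 and S2: C4 is triply bonded to N3, N3 carries a formal positive charge, and S2, at the end of the chain, carries a formal negative charge. In both members C4-C6 forms and S2-C7 forms. The drawing has no bond that breaks. Each product keeps C4-N3 and C6-C7 as bonds of the new ring, and each of these is a triple bond in the reactants. The one group that is changed stands on C4, an atom that gains a bond. In the 2-fluorophenyl member, C4 carries a benzene ring through one ring carbon, and the neighbouring ring carbon bears a fluorine atom. In the (methoxycarbonyl)methyl member, C4 carries a methylene carbon, and this carbon bears a methyl ester group. Each product is an isothiazole, a five-membered ring of one sulfur, one nitrogen and three carbon atoms. The ring runs in the order S2, N3, C4, C6, C7.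

At 1.0 kcal/mol or less a gap counts as too close to call; the kind of energy and the level stay the same throughout: electronic energy, at B3LYP-D3(BJ)/def2-SVP; for either member a barrier is the height above the separated molecules; one set of geometries, from the gas phase, serves both media.

The 2-fluorophenyl member's barrier stands at 7.2 kcal/mol and the (methoxycarbonyl)methyl member's at 6.0 kcal/mol in the gas phase, a gap of 1.2 kcal/mol with the (methoxycarbonyl)methyl member as the lower.

In a conductor-like polarizable continuum model of toluene the barrier is 8.2 kcal/mol for the 2-fluorophenyl member and 7.8 kcal/mol for the (methoxycarbonyl)methyl member; at 0.4 kcal/mol apart the two are too close to call.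

Between the gas phase and the conductor-like model of toluene the two barriers move by +1.0 kcal/mol (the 2-fluorophenyl member) and +1.8 kcal/mol (the (methoxycarbonyl)methyl member); the gap between the two, counted as the (methoxycarbonyl)methyl member's barrier less the 2-fluorophenyl member's, changes from -1.2 kcal/mol to -0.4 kcal/mol, by 0.8 kcal/mol.

Taking the counted pairs of the class together, 312 pairs of 247 reactions, a barrier's move has a median size of 1.2 kcal/mol, a gap's move one of 0.1 kcal/mol, and eight of ten gaps move by no more than 0.3 kcal/mol; the order that is called in the gas phase, in 99 pairs, stands in the conductor-like model of toluene in 91, is turned round in none and is too close to call in 8; this pair is among those counted.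

When a further pair of the class is taken up, the gap in the conductor-like model of toluene is estimated as the gap in the gas phase, plus or minus 0.3 kcal/mol in eight cases of ten; a barrier by itself moves by 1.2 kcal/mol in the median, at least twice as far as a gap (0.1 kcal/mol); these numbers are on the change of medium alone, not on how true the continuum model is.

The gap of this pair moves by 0.8 kcal/mol, which lies beyond the 0.3 kcal/mol that covers eight cases of ten; and the order that is called in the gas phase cannot be called in the conductor-like model of toluene.

How often such an estimate holds was counted on some computed cases of the class; for further cases it may hold less often.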